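`COC(=O)c1ccc([CH2:4][CH2:9][S@:6](C)=[O:1])cc1>>COC(=O)c1ccc([CH:4]=[CH2:9])cc1.C[S:6][OH:1]`

`C[S@@:6](=[O:1])[CH2:9][CH2:4]C=O>>C[S:6][OH:1].O=C[CH:4]=[CH2:9]`

Each of the two reactions drawn here, read from left to right, is a sulfoxide syn elimination.

Both molecules share the same working end: a methyl sulfoxide on a two-carbon chain. Sulfur S6 carries a methyl group and oxygen O1. S6 is bonded to the methylene carbon C9, and C9 is bonded to a second methylene carbon, C4. H4 is one of the two hydrogens on C4.

The bond changes are the same in both reactions. The new H4-O1 bond forms, the H4-C4 bond breaks, the C9-S6 bond breaks, S6-O1 drops to a single bond, and C4-C9 rises to a double bond.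

The one group that differs is attached directly to C4, which is itself a reacting atom. In the 4-(methoxycarbonyl)phenyl member, C4 is bonded to a benzene ring, and that ring carries a methyl ester on the carbon opposite the point of attachment. In the formyl member, C4 is bonded to the carbonyl carbon of an aldehyde group.

The 4-(methoxycarbonyl)phenyl member gives a styrene that still carries the ester on its ring, and the formyl member gives acrolein. Each also gives methanesulfenic acid, in which S6 keeps its methyl group and O1, and the former H4 now sits on O1.

Both members' barriers are counted from the reactant at its lowest located minimum; all barriers here are electronic energies from one level, B3LYP-D3(BJ)/def2-SVP; gaps of 1.0 kcal/mol or less are left uncalled; the geometries come from the gas phase for both media.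

In the gas phase, the 4-(methoxycarbonyl)phenyl member has a barrier of 22.8 kcal/mol and the formyl member one of 13.7 kcal/mol; the formyl member's is the lower by 9.1 kcal/mol.

The 4-(methoxycarbonyl)phenyl member's barrier stands at 24.7 kcal/mol and the formyl member's at 15.5 kcal/mol in a conductor-like polarizable continuum model of acetonitrile; the gap is 9.2 kcal/mol, and the lower barrier is the formyl member's.

The 4-(methoxycarbonyl)phenyl member's barrier moves by +1.9 kcal/mol from the gas phase to the conductor-like model of acetonitrile, the formyl member's by +1.8 kcal/mol: the gap (the formyl member's barrier less the 4-(methoxycarbonyl)phenyl member's) goes from -9.1 kcal/mol to -9.2 kcal/mol and so moves by 0.1 kcal/mol.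

For the 74 pairs counted in this class, which 69 reactions make up, a barrier's move has a median size of 1.8 kcal/mol, a gap's move one of 0.5 kcal/mol, and eight of ten gaps move by no more than 1.5 kcal/mol; counted over the 59 pairs whose gap is called in the gas phase: the same order in the conductor-like model of acetonitrile in 53, the other order in 2, too close to call in 4; the count holds this pair too.

Turning to a further pair of the class, the estimate of the gap in the conductor-like model of acetonitrile is the gap in the gas phase, to within 1.5 kcal/mol in eight cases of ten; the barriers themselves move at least twice as far: 1.8 kcal/mol in the median against 0.5 kcal/mol; these numbers leave aside how near the continuum model comes to the truth.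

Here the gap moves by 0.1 kcal/mol and so lies within the 1.5 kcal/mol that eight of ten keep; the pair's order holds: the formyl member has the lower barrier in the gas phase and in the conductor-like model of acetonitrile.

How often such an estimate holds was counted on some computed cases of the class; for further cases it may hold less often.

The def2-SVP basis is too small for the bonds of oxidised sulfur. The gas-phase barriers are better taken from ωB97M-V/def2-TZVP, which on the same geometries gives 33.8 kcal/mol for the 4-(methoxycarbonyl)phenyl member and 22.2 kcal/mol for the formyl member.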